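What can be read off the two drawn molecules before any energy is asked for? In `c1coc([C:7]([CH:3]=[CH2:9])=[O:8])c1` a carbonyl group, C7 with O8, carries a furan ring on one side and a vinyl group, C3 with the methylene end C9, on the other. In `C1C[CH:2]=[CH:5]O1` the double bond C5-C2 lies inside a five-membered ring, and C5 is the carbon bonded to the ring oxygen, while C2 has a methylene group as its neighbour.

Which bonds must change to reach `c1coc([C:7]2=[CH:3][CH2:9][C@@H:5]3OCC[C@@H:2]3[O:8]2)c1`? Two bonds form: C9-C5 is a new bond between carbons, and O8-C2 is a new bond from the carbonyl oxygen. C9-C3 drops to a single bond, C7-O8 drops to a single bond, and C5-C2 drops to a single bond. C3-C7 rises to a double bond. The product holds a new six-membered ring joined to the five-membered ring along C5-C2.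

What shape does the saddle point have? In the optimised structure the reacting atoms form a ring of six atoms, and the approach is exo. That geometry, like the minima on both sides, was found at B3LYP-D3(BJ)/def2-SVP; every other level here is a single point on those structures.

A sceptic now has to ask what a barrier means before quoting one. The convention is this: barriers are counted from the separated molecules; unless something else is named they are given in electronic energy, in the gas phase, at B3LYP-D3(BJ)/def2-SVP.

How does the number differ when another level is applied to this same saddle point? Taking the same basis set with another functional first, set against B3LYP-D3(BJ)/def2-SVP, PBE0-D3(BJ)/def2-SVP//B3LYP-D3(BJ)/def2-SVP lowers the barrier, counted from the separated molecules, by 1.8 kcal/mol, both in electronic energy in the gas phase. For the third level the question is the same, and set against B3LYP-D3(BJ)/def2-SVP, ωB97X-D/6-311+G(d,p)//B3LYP-D3(BJ)/def2-SVP raises the barrier, counted from the separated molecules, by 6.9 kcal/mol, both in electronic energy in the gas phase.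

How high, then, is the barrier at each of the three? Worked out for this step, the barrier in electronic energy above the separated molecules in the gas phase, always with the saddle point and the minima on both sides as optimised at B3LYP-D3(BJ)/def2-SVP, comes to 17.9 kcal/mol at B3LYP-D3(BJ)/def2-SVP, 16.1 kcal/mol at PBE0-D3(BJ)/def2-SVP and 24.8 kcal/mol at ωB97X-D/6-311+G(d,p).

And where does the product lie? At the geometry's own level the calculation finds a reaction energy in electronic energy between the separate, relaxed molecules of the two sides at B3LYP-D3(BJ)/def2-SVP in the gas phase that comes to -29.7 kcal/mol. The second level has a reaction energy in electronic energy between the separate, relaxed molecules of the two sides at PBE0-D3(BJ)/def2-SVP//B3LYP-D3(BJ)/def2-SVP in the gas phase that comes to -38.1 kcal/mol. The third level comes with a reaction energy in electronic energy between the separate, relaxed molecules of the two sides at ωB97X-D/6-311+G(d,p)//B3LYP-D3(BJ)/def2-SVP in the gas phase that comes to -28.2 kcal/mol.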